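`[CH:2]#[N+:3][NH-:8].C[C:4](C)=[CH:1]C=O`

The bonds to be made or altered are C2-C1, N8-C4, C2-N3 and C1-C4, all between labelled atoms of the reaction as drawn: `[CH:2]#[N+:3][NH-:8].C[C:4](C)=[CH:1]C=O>>C[C:4]1(C)[NH:8][N:3]=[CH:2][C@@H:1]1C=O`. The step drawn here, read from left to right, is a 1,3-dipolar cycloaddition of a nitrile imine to an alkene. The nitrile imine `[CH:2]#[N+:3][NH-:8]` is a chain of three heavy atoms: C2, N3 and N8. C2 is its carbon end; it bears one hydrogen and no other substituent, and a triple bond joins it to N3. N3 carries the formal positive charge and bears no hydrogen. N8 is the nitrogen end; it bears one hydrogen and the formal negative charge, and a single bond joins it to N3. The alkene `C[C:4](C)=[CH:1]C=O` has its double bond between C1 and C4. C4 bears two methyl groups and no hydrogen, while C1 bears one hydrogen and an aldehyde group, attached through the carbonyl carbon. The ends of the chain pair with the ends of the alkene: C2 bonds to C1, the carbon with the aldehyde group, and N8 bonds to C4, the carbon with the two methyl groups. C2-C1 and N8-C4 are the new bonds, and no bond breaks outright as drawn. C2-N3 drops to a double bond, and C1-C4 drops to a single bond. The product `C[C:4]1(C)[NH:8][N:3]=[CH:2][C@@H:1]1C=O` contains a new ring of five atoms and has no formal charges. In that ring, C4 bears the two methyl groups, N8 keeps its hydrogen, and C1, drawn as a stereocentre with one configuration, bears its hydrogen and the aldehyde group. Both barriers are electronic energies in the gas phase, counted from the separated molecules, on geometries from B3LYP-D3(BJ)/def2-SVP. This step's barrier reads 7.3 kcal/mol at M06-2X/def2-TZVP and 6.2 kcal/mol at ωB97M-V/def2-TZVP, a move by -1.1 kcal/mol. Among the 173 steps of its class computed alike the median move is -1.2 kcal/mol; between -1.7 kcal/mol and -0.7 kcal/mol lie eight of ten: this step lies inside that span. Add the class's median to a barrier at M06-2X/def2-TZVP: in eight of ten or more of these steps the sum lay within 0.5 kcal/mol of the barrier at ωB97M-V/def2-TZVP; on a next step of the class allow for as much. This step's own sum, 6.1 kcal/mol, misses its barrier at ωB97M-V/def2-TZVP by 0.1 kcal/mol: within the allowance; without the median added the miss is 1.1 kcal/mol; this step is itself among the 173 steps counted.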